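The question is which bonds change when dichlorocarbene meets an alkyne that carries an acetyl group at one end and a trimethylsilyl group at the other, and how high the barrier of that step is.

Start with the groups on the reacting atoms, as they stand in the drawn reaction, `[Cl:6][C:9][Cl:8].CC(=O)[C:7]#[C:4][Si](C)(C)C>>CC(=O)[C:7]1=[C:4]([Si](C)(C)C)[C@@:9]1([Cl:6])[Cl:8]`. Carbon C9 of `[Cl:6][C:9][Cl:8]` carries the two chlorine atoms Cl6 and Cl8, has no other neighbour and bears no formal charge. In `CC(=O)[C:7]#[C:4][Si](C)(C)C` the triple bond runs between C7 and C4. C7 carries the acetyl group, so it is bonded to a carbonyl carbon. C4 carries the trimethylsilyl group, so it is bonded to silicon. Neither alkyne carbon bears a hydrogen, and the two ends of the triple bond carry different groups.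

Now compare the two sides of the arrow. Every atom of the two reactants is found in `CC(=O)[C:7]1=[C:4]([Si](C)(C)C)[C:9]1([Cl:6])[Cl:8]`, so the step is an addition and nothing leaves. The product as drawn holds a three-membered ring of carbon atoms with one double bond in it. Reading the labels, C9 is bonded to both C7 and C4 in the product. C9-C7 forms and C9-C4 forms, so two bonds form, and both of them end at C9. C7-C4 drops to a double bond. Counting neighbours, C9 goes from two to four, while C7 and C4 each go from two to three. C7 keeps the acetyl group, C4 keeps the trimethylsilyl group, and both chlorine atoms stay on C9. No bond breaks as drawn, and the methyl groups on silicon and the carbonyl group stand unchanged on both sides of the arrow.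

Each number in a solvent rests on single points at the gas-phase geometries, in electronic energy at B3LYP-D3(BJ)/def2-SVP, and is set against the gas phase; the barrier is counted from the complex of the two partners; up to 0.5 kcal/mol counts as about the same. For this addition the calculation finds a barrier of 1.1 kcal/mol in the gas phase. In the conductor-like model acetonitrile raises the barrier by 0.3 kcal/mol and toluene raises it by 0.2 kcal/mol: both count as about the same as in the gas phase. In SMD acetonitrile lowers the barrier by 0.1 kcal/mol and toluene lowers it by 0.4 kcal/mol: both count as about the same as in the gas phase. The two continuum models part most for toluene: SMD gives a barrier 0.6 kcal/mol lower than the conductor-like model. Charges are IAO charges. The labelled atoms are the carbene carbon C9 with its chlorine atoms Cl6 and Cl8 and the alkyne carbons C7 and C4, and at them C9-C7 and C9-C4 form while C7-C4 drops to a double bond. The labelled atoms bear 0.14 e less charge, whatever its sign, at the transition state than at the reactant end of the path. Of every 100 steps computed alike whose labelled atoms bear over 0.10 e less charge, signs aside, at the transition state, acetonitrile in the conductor-like model lowers the barrier in 31, leaves it about the same in 36 and raises it in 33: this step is one of the 36 with about the same barrier; in SMD acetonitrile leaves this step's barrier about the same.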